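I start from the drawing: `C[C@@H:5]1[C:7](=O)[CH:9]=[C:6]1C=O>>C/[CH:5]=[C:6](/C=O)[CH:9]=[C:7]=O`. The reactant holds a four-membered ring. C5 carries a methyl group and one hydrogen. C7 is the ring carbonyl carbon, bonded to C5 and to C9. C9 carries one hydrogen and is double-bonded to C6. C6 carries a formyl group and is also bonded to C5.

Now the right-hand side. The ring is gone. C7-C5 breaks. C7-C9 rises to a double bond. C6-C5 rises to a double bond. C9-C6 drops to a single bond. C7 keeps its oxygen, C6 keeps the formyl group, and C5 keeps the methyl group.

The step drawn here, read from left to right, is an electrocyclic ring opening of a cyclobutenone to a vinylketene.

That gives me my questions. How high is the saddle point of this step? From which point do I count it? What becomes of the number when I change the level? What becomes of it when I change the medium? Where does the step end up?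

I fix the convention now. The setting, unless another is named: electronic energy, ωB97M-V/def2-TZVP//B3LYP-D3(BJ)/def2-SVP, the gas phase, with a barrier measured from the reactant at its lowest located minimum. The ring opening has a 31.9 kcal/mol barrier at ωB97M-V/def2-TZVP//B3LYP-D3(BJ)/def2-SVP in the gas phase, in electronic energy, above the reactant at its lowest located minimum. I hold on to that figure.

Next comes the starting point. The minimum at the reactant end of the path is a starting point of its own. Counted that way, the step has a 31.9 kcal/mol barrier at ωB97M-V/def2-TZVP//B3LYP-D3(BJ)/def2-SVP in the gas phase, in electronic energy, above the minimum at the reactant end of the path.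

Now the level. I leave the structures alone and change only the method for the energy. Keeping the structures of the saddle point and of the minima on both sides as B3LYP-D3(BJ)/def2-SVP gave them, the barrier in electronic energy above the reactant at its lowest located minimum in the gas phase is 28.7 kcal/mol at B3LYP-D3(BJ)/def2-SVP, 29.2 kcal/mol at B3LYP/6-31G(d), 31.0 kcal/mol at M06-2X/def2-TZVP and 31.9 kcal/mol at ωB97M-V/def2-TZVP. I take the shifts one at a time, each against the level of the geometry. In electronic energy in the gas phase, the change from B3LYP-D3(BJ)/def2-SVP to B3LYP/6-31G(d)//B3LYP-D3(BJ)/def2-SVP moves the barrier, counted from the reactant at its lowest located minimum, by 0.5 kcal/mol: the two values count as about the same. Then the other one. In electronic energy in the gas phase, the change from B3LYP-D3(BJ)/def2-SVP to M06-2X/def2-TZVP//B3LYP-D3(BJ)/def2-SVP raises the barrier, counted from the reactant at its lowest located minimum, by 2.3 kcal/mol.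

The medium comes last. I put a continuum around the molecule and stay at the level of the geometry. Going from the gas phase to a conductor-like polarizable continuum model of acetonitrile at B3LYP-D3(BJ)/def2-SVP, in electronic energy, raises the barrier, counted from the reactant at its lowest located minimum, by 1.2 kcal/mol. I keep the solvent and change the model. Going from the gas phase to the SMD (solvation model based on density) continuum model of acetonitrile at B3LYP-D3(BJ)/def2-SVP, in electronic energy, raises the barrier, counted from the reactant at its lowest located minimum, by 1.5 kcal/mol. Then I change the solvent. Going from the gas phase to a conductor-like polarizable continuum model of toluene at B3LYP-D3(BJ)/def2-SVP, in electronic energy, moves the barrier, counted from the reactant at its lowest located minimum, by 0.7 kcal/mol: the two values count as about the same.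

Where does the step lead? I land on the open-chain side. The opening has a reaction energy of -7.0 kcal/mol at B3LYP-D3(BJ)/def2-SVP in the gas phase, in electronic energy, between the minima at the two ends of the path. The same opening has a reaction energy of -3.9 kcal/mol at ωB97M-V/def2-TZVP//B3LYP-D3(BJ)/def2-SVP in the gas phase, in electronic energy, between the minima at the two ends of the path.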